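In `[N-:7]=[N+:9]=[O:3].CNC(=O)[CH:4]=[CH2:8]>>CNC(=O)[C@@H:4]1[N:7]=[N:9][O:3][CH2:8]1`, C4 of the alkene carries one hydrogen and a secondary amide group, attached through its carbonyl carbon, with a methyl group and a hydrogen on the amide nitrogen. C8, the other carbon of the double bond, is a bare methylene end. The partner is nitrous oxide, a chain of three atoms with no substituent: N7 at one end with a formal negative charge, N9 in the middle with a formal positive charge, and O3 at the other end. The oxygen end of the chain goes onto the methylene carbon, and O3-C8 forms. The nitrogen end goes onto the amide-bearing carbon, and N7-C4 forms. C8-C4 drops to a single bond, O3-N9 drops to a single bond, and both formal charges disappear. The product holds a new ring of five atoms. Its amide-bearing carbon now bears a ring nitrogen, and its methylene carbon now bears the ring oxygen.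

We have computed 33 reactions of this reaction's class ourselves and counted them into a card (the numbers of one class's reactions, counted together); as drawn, each of them is a 1,3-dipolar cycloaddition of nitrous oxide to an alkene; they all pair nitrous oxide with N-allylmaleimide, or a monosubstituted or 1,1-disubstituted alkene; for each the path counted is the one that bonds the substituted carbon of the alkene to the nitrogen end of the dipole. Electronic energies throughout, at ωB97M-V/def2-TZVP//B3LYP-D3(BJ)/def2-SVP in the gas phase; barriers are measured from the separated molecules. The card's barriers: median 28.8 kcal/mol; eight in ten from 27.2 kcal/mol to 31.8 kcal/mol. On its own members, one left out at a time, the card's estimate errs by 1.6 kcal/mol on the mean and stays within two kcal/mol for 73% of them. Made without this reaction, the estimate is 28.8 kcal/mol. Computed for this reaction itself, the barrier is 27.2 kcal/mol. Among the card's barriers this one lies at the lower edge of the span that holds eight of ten, within 0.1 kcal/mol of that end. Estimate and calculation lie 1.6 kcal/mol apart, the estimate too high; on the mean the card errs by 1.6 kcal/mol, so this miss is about as large. At the saddle point, O3-C8 spans 1.97 Å to 2.07 Å over the card's middle eight tenths, is estimated at 2.02 Å and calculated at 2.00 Å; N7-C4 spans 2.02 Å to 2.07 Å over the card's middle eight tenths, is estimated at 2.05 Å and calculated at 2.05 Å.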